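The starting molecule is an open chain: an imine carbon that bears an ethynyl group, joined to a carbon that carries a methyl group and a primary amide.

`[H]/[N:2]=[C:3](\C#C)[CH:9](C)[C:6](=O)[NH2:4]>>C#C/[C:3]([NH2:2])=[CH:9]\C.O=[C:6]=[NH:4]`

On the product side stand an enamine that keeps the ethynyl group, and isocyanic acid. As drawn, N2-H4 forms, while N4-H4 and C9-C6 break. The reacting atoms form a ring of six atoms at the transition state.

For the two molecules made from the chain, the product end of the path is one complex in which the product molecules lie side by side.

Reactant end of the path, transition state, product end: in that order, the Wiberg orders (IAO basis, at B3LYP-D3(BJ)/def2-SVP) of the bonds that change: N2-H4 0.05, 0.75, 0.89; N4-H4 0.85, 0.15, 0.02; C9-C6 0.91, 0.45, 0.01; C6-N4 1.25, 1.64, 1.95; C9-C3 0.97, 1.30, 1.69; C3-N2 1.84, 1.37, 1.11.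

N4-H4 is a bond of the amide's amino group to one of its hydrogens, and C9-C6 joins the methyl-bearing carbon to the carbonyl carbon. In the calculation, among the bonds that form or break the one furthest along at the transition state is N4-H4, which breaks, at 85% of its change in bond order; the one least far along is C9-C6, which breaks, at 50%.

The synchronicity at the transition state is 0.85: it is counted only over the bonds that form or break (N2-H4, N4-H4 and C9-C6), not over those that only change their order, and 1 would mean that all of them have gone through the same share of their change in bond order.

The transition state has a single imaginary frequency of 385i cm-1; of the stretching of the three forming and breaking bonds in that mode C9-C6 makes up the largest share, 71%.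

The IAO charges on the named atoms, at B3LYP-D3(BJ)/def2-SVP, in e, again at the reactant end of the path, the transition state and the product end: H4 0.27, 0.28, 0.25; N4 -0.49, -0.60, -0.49; C6 0.43, 0.44, 0.53; C9 -0.16, -0.20, -0.19; C3 0.18, 0.20, 0.09; N2 -0.43, -0.41, -0.49.

N4 is the amide nitrogen, bonded to the carbonyl carbon C6 and, in the starting chain, to two hydrogens, H4 among them; in isocyanic acid it keeps one hydrogen. The computed charges show that N4 is more negative at the transition state than at either end of the path: by 0.11 e than at the reactant end, by 0.11 e than at the product end.

Reactant end of the path, transition state, product end: in that order, the sum of the Wiberg orders of the changing bonds that end at one atom: N4 (N4-H4 and C6-N4): 2.10, 1.79, 1.97, the transition state's the lowest of the three.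

Where a labelled atom with two or more changing bonds is more negative at the transition state than at either end of the path, the sum of these bonds' orders is lowest at the transition state, by 0.10 or more against both ends, in 95 of every 100 such atoms in the steps computed for this set as this one was, neither lowest nor highest by that much in 5, and highest in 0; N4 belongs to the 95 with the lowest sum at the transition state.

For the passage of H4 from the amide nitrogen to the imine nitrogen and the release of isocyanic acid in the same step, the calculation gives a barrier in electronic energy above the minimum at the reactant end of the path at ωB97M-V/def2-TZVP//B3LYP-D3(BJ)/def2-SVP in the gas phase that comes to 36.3 kcal/mol.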